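Question: for the ring closure `C[C:9](C(N)C[CH:3](O)O)=[O:7]>>C[C:9]1([OH:7])C(N)C[C:3]1(O)O`, say which bonds change, where the transition state lies on the path, how the bond changes are distributed there, and how high the barrier is.

Start with the groups on the reacting atoms in `C[C:9](C(N)C[CH:3](O)O)=[O:7]`. C9 is a ketone carbon: it carries a methyl group, the doubly bonded oxygen O7, and the carbon that bears the amino group. C3 sits at the other end of the chain. It carries two hydroxyl groups and the hydrogen H3, and a methylene group links it to the amino-bearing carbon. C3 and C9 are thus separated by two carbon atoms.

In the product `C[C:9]1([OH:7])C(N)C[C:3]1(O)O` these four carbons make up a four-membered ring. C3-C9 forms and closes that ring. C3-H3 breaks, and O7-H3 forms, so H3 ends up on the oxygen as a new hydroxyl group. C9-O7 drops to a single bond. The reacting atoms C3, H3, O7 and C9 form a ring of four atoms at the transition state.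

What remains open? Does the path run through an intermediate? Where on it does the transition state lie? Which of the changing bonds has come further there? And how high is the climb?

Two conventions are needed for the walk along the path: by bond order is meant the Wiberg bond order in the IAO basis, by charge the IAO charge, and energies are given in electronic energy at B3LYP-D3(BJ)/def2-SVP in the gas phase, unless something else is named, and a barrier is counted from the minimum at the reactant end of the path.

On the shape of the profile, the path runs in one stage.

Look now at a point on the reactant side, and there at the distance between the two carbons, at the distance from H3 to the oxygen, and at the bond that still holds H3. In the calculation, 27% into the stretch of the path in which the bonds change, the electronic energy at B3LYP-D3(BJ)/def2-SVP in the gas phase stands at 50.9 kcal/mol above the minimum at the reactant end of the path; C3-C9 is 2.14 Å long (bond order 0.07), O7-H3 is 1.79 Å long (0.00), C3-H3 is 1.08 Å long (0.72).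

The next thing to look at is the top of the profile, with the same three bonds in view. Where is it? The computed path shows that the transition state lies at 63% of the stretch of the path in which the bonds change. At that place, 63% into the stretch of the path in which the bonds change, the electronic energy at B3LYP-D3(BJ)/def2-SVP in the gas phase stands at 88.4 kcal/mol above the minimum at the reactant end of the path; C3-C9 is 2.02 Å long (bond order 0.37), O7-H3 is 1.29 Å long (0.29), C3-H3 is 1.56 Å long (0.20).

How do the three bonds compare in their progress there? According to the bond orders, at the transition state, C3-H3 is further along than C3-C9, and C3-H3 is further along than O7-H3 at the transition state. As for the position of the saddle point, judged by how far the bond changes have come, the transition state is central.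

That leaves the height. The optimised structures yield a barrier in electronic energy above the minimum at the reactant end of the path at B3LYP-D3(BJ)/def2-SVP in the gas phase that comes to 88.4 kcal/mol. Single points on the same geometries give a barrier in electronic energy above the minimum at the reactant end of the path at ωB97M-V/def2-TZVP//B3LYP-D3(BJ)/def2-SVP in the gas phase that comes to 89.1 kcal/mol.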